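`C[c:1]1[n:5][cH:6][cH:10][n:9][n:8]1.CS(=O)(=O)[C:3](C)=[CH2:11]`

The question is which bonds this step makes and changes, and at which labelled atoms. A methyl group sits on C1 of the ring, between N5 and N8; C10 carries one hydrogen and lies between C6 and N9; C3 of the alkene carries a methyl group and a methylsulfonyl group, and C11 is its methylene end: `C[c:1]1[n:5][cH:6][cH:10][n:9][n:8]1.CS(=O)(=O)[C:3](C)=[CH2:11]>>CS(=O)(=O)[C@:3]1(C)[C@:1]2(C)[N:5]=[CH:6][C@@H:10]([N:9]=[N:8]2)[CH2:11]1`. As drawn, from left to right, this step is a Diels-Alder reaction of an azine with an alkene. The azine on the left is a triazine, a six-membered ring of three nitrogen and three carbon atoms. Its partner is a sulfone with a double bond between C3 and C11. On the product side, C1-C3 forms between the methyl-bearing ring carbon and the sulfonyl-bearing alkene carbon, and C10-C11 forms between the other ring carbon and the methylene end. No link between two atoms is gone. C3-C11 drops to a single bond. N8-N9 rises to a double bond, and N5-C6 rises to a double bond. C1-N5, C1-N8, N9-C10 and C6-C10 drop to single bonds. The product is bicyclic: C1 and C10 are its bridgeheads, joined by the N5-C6, N8-N9 and C3-C11 bridges. A reaction energy is the difference between the separate, relaxed molecules of the two sides; the two levels differ in how the energy is computed, not in the structures: the geometries are those of B3LYP-D3(BJ)/def2-SVP; the energies are electronic, in the gas phase. This step's reaction energy reads -12.7 kcal/mol at M06-2X/def2-TZVP and -15.6 kcal/mol at ωB97M-V/def2-TZVP: a shift of -2.9 kcal/mol. In this class, with 586 steps counted, the same change of level shifts the reaction energy by -3.1 kcal/mol in the median, by -3.7 kcal/mol to -2.6 kcal/mol in eight of ten; among those counted, this step lies inside that span. On a further step of the class, the estimate of the reaction energy at ωB97M-V/def2-TZVP is the value at M06-2X/def2-TZVP less 3.1 kcal/mol, allowing 0.6 kcal/mol, as far as that span reaches from the median; what the margin covers is the shift's spread among the counted steps, not the error of either level. Applied to this step, the rule turns -12.7 kcal/mol into -15.8 kcal/mol (less 3.1 kcal/mol); at ωB97M-V/def2-TZVP the calculation gives -15.6 kcal/mol, a gap of 0.2 kcal/mol, inside the margin.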